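In `CCO[C:6](=[CH2:1])[CH2:8][S@+:3](C)[CH2-:7]>>CCO[C:6]([CH2:1][CH2:7][S:3]C)=[CH2:8]`, an ethoxy group sits on C6, the central carbon of an allyl unit, and C6 carries a double bond to the terminal methylene C1. The other end of that unit, the methylene C8, is bonded to the positively charged sulfur S3, which also bears a methyl group and C7, a methylene carbon with the formal negative charge. The step drawn here, read from left to right, is a [2,3]-sigmatropic rearrangement of an allylic sulfonium or ammonium ylide. C1-C7 forms between the terminal methylene and the negatively charged carbon, and C8-S3 breaks. In the same step, C1-C6 drops to a single bond and C6-C8 rises to a double bond. At the saddle point, the reacting atoms C1, C6, C8, S3 and C7 form a ring of five atoms. The product is neutral: S3 is a sulfide sulfur joined to C7, and C6 is now an enol ether carbon with the terminal methylene C8. Electronic energies in the gas phase, barriers from the reactant at its lowest located minimum; both levels on geometries from B3LYP-D3(BJ)/def2-SVP. Between B3LYP-D3(BJ)/def2-SVP and B3LYP-D3(BJ)/def2-TZVP this step's barrier moves by +1.6 kcal/mol: from 4.2 kcal/mol to 5.8 kcal/mol. In its class the 67 steps computed alike have a median move of +1.5 kcal/mol; eight of ten moves range from -0.1 kcal/mol to +2.3 kcal/mol: this step lies inside that span. Here the allowance outweighs the class's median move, +1.5 kcal/mol; what carries over to a next step computed alike is the barrier at B3LYP-D3(BJ)/def2-SVP plus the class's median, with an allowance of 1.6 kcal/mol, as an estimate of the barrier at B3LYP-D3(BJ)/def2-TZVP: in eight of ten cases or more a counted step stayed within the allowance. If nothing is added, this step's barrier at B3LYP-D3(BJ)/def2-SVP is 1.6 kcal/mol off the one at B3LYP-D3(BJ)/def2-TZVP; the median puts the sum at 5.7 kcal/mol, a distance of 0.1 kcal/mol: within the allowance. This step belongs to the 67 steps counted.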